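The ester group of `COC(=O)[c:8]1nc[cH:3][n:9][n:7]1` sits on C8, a ring carbon bonded to N7 and to the remaining ring nitrogen. N7 is bonded to N9, and N9 is bonded to C3, which bears a hydrogen. In `[CH:6]#[C:1]Cl` the chlorine sits on C1, and C6 is the terminal carbon with its one hydrogen. The step as drawn is `COC(=O)[c:8]1nc[cH:3][n:9][n:7]1.Cl[C:1]#[CH:6]>>COC(=O)[c:8]1nc[cH:3][c:1](Cl)[cH:6]1.[N:9]#[N:7]`. C8-C6 and C3-C1 form, C8-N7 and N9-C3 break, and N7 and N9 leave as `N#N`. The ester group and the chlorine both stay on their carbons in `COC(=O)c1cc(Cl)ccn1`.

As drawn, from left to right, this step is a Diels-Alder reaction of a triazine or pyridazine with an alkyne in which dinitrogen leaves in the same kinetic step. From the saddle point the path followed at this level leads down to the aromatic ring and N2 and passes the bicyclic adduct's geometry without stopping at a minimum. The bond orders are of Wiberg's kind, in the IAO basis and the charges are IAO charges.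

The forecaster mistakenly reasoned that the ester group would make C8 the most electrophilic site of the ring; by conjugation the ester raises the electrophilicity of the para carbon, C3, rather than of its own carbon. It reasoned that the chlorine would push some electron density onto C6, the end that would attack C8. From the structures C8-C6 should therefore change before N9-C3. The forecaster argued that C8-N7 and N9-C3 would need to break only once the new ring was closed. It reasoned that dinitrogen would then leave behind the barrier in the same descent, so the path should run in two stages through a single transition state. With those nitrogen bonds essentially intact at the saddle, the transition state should be early. The forecaster expected the alkyne to be a weak partner and the ester group to lower the barrier somewhat.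

Barriers are counted from the complex of the two partners; unless something else is named they are given in electronic energy, in the gas phase, at B3LYP-D3(BJ)/def2-SVP. Along the path the atoms to look at are C8 and C6, and C3 and C1: at 2% of the stretch of the path in which the bonds change the electronic energy at B3LYP-D3(BJ)/def2-SVP in the gas phase is 17.7 kcal/mol above the complex of the two partners, with C8-C6 at 2.42 Å (bond order 0.10), C3-C1 at 2.52 Å (0.09), C8-N7 at 1.35 Å (1.36), N9-C3 at 1.34 Å (1.43).

Where does the transition state lie? The transition state comes at 17% of the stretch of the path in which the bonds change. The saddle point carries a 27.3 kcal/mol barrier in electronic energy above the complex of the two partners at ωB97M-V/def2-TZVP//B3LYP-D3(BJ)/def2-SVP in the gas phase, and the path itself has a 25.4 kcal/mol barrier in electronic energy above the complex of the two partners at B3LYP-D3(BJ)/def2-SVP in the gas phase. The blind forecast of 24.0 kcal/mol for the barrier in electronic energy above the complex of the two partners at B3LYP-D3(BJ)/def2-SVP in the gas phase came out 1.4 kcal/mol too low, which counts as a hit. On where the saddle stands, the blind forecast that the transition state would be early holds: judged by how far the bond changes have come at the transition state, 19% on average (under 40% early, over 60% late), the transition state is early; the per cent of the stretch says where it lies on the way, which is another measure.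

Do the bonds change together or one after the other? Along the path C8-C6 and C3-C1 change together. How do the bonds that form compare with the bonds that break in their timing along the path? C8-C6 reaches half of its change at 31% of the stretch of the path in which the bonds change, and N9-C3 reaches half of its change at 66% of that stretch. For the sequence, the blind forecast that C8-C6 would change before N9-C3 along the path holds: along the path N9-C3 lags behind C8-C6. The forecast that the path would run in two stages holds: the path runs in two stages through a single transition state, with no minimum between them.

In view now are C8-N7 and N9-C3: at 75% of the stretch of the path in which the bonds change the electronic energy at B3LYP-D3(BJ)/def2-SVP in the gas phase is 37.5 kcal/mol below the complex of the two partners, with C8-C6 at 1.46 Å (bond order 1.14), C3-C1 at 1.46 Å (1.13), C8-N7 at 1.90 Å (0.44), N9-C3 at 1.79 Å (0.53). At 75% of that stretch the path is not yet at its end: the energy there lies 70.7 kcal/mol above the minimum at the product end of the path. The calculation gives a reaction energy in electronic energy between the minima at the two ends of the path at B3LYP-D3(BJ)/def2-SVP in the gas phase that comes to -108.2 kcal/mol.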